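Notes on an azide meeting a terminal alkyne. The azide is `CC[N:7]=[N+:8]=[N-:5]`: an ethyl group sits on N7, N8 stands in the middle, and N5 at the other end carries no group. The alkyne is `CC(=O)OCC[C:4]#[CH:6]`: C6 is the terminal carbon with its hydrogen, and C4 carries a chain of two methylene units ending in the ester group. Neither triple-bond carbon has the ester group directly on it.

Two ends of the azide meet two ends of the alkyne, so there are two ways to pair them. On the substituted carbon at substituted nitrogen path, N7-C4 and N5-C6 form, and the product is `CC[n:7]1[n:8][n:5][cH:6][c:4]1CCOC(C)=O`. On the substituted carbon at terminal nitrogen path, N7-C6 and N5-C4 form, and the product is `CC[n:7]1[cH:6][c:4](CCOC(C)=O)[n:5][n:8]1`. Each product holds a five-membered ring of three nitrogens and two carbons. In the first, the ethyl group and the chain stand on neighbouring ring atoms; in the second, the ethyl-bearing N7 has C6 and its hydrogen as a neighbour.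

The forecaster reasoned that neither partner would be strongly polarized. It argued that the saturated chain would keep the ester group from conjugating with the triple bond. The forecaster thought that pairing N5 with C6 would give the substituted carbon at substituted nitrogen path a small orbital advantage. The forecaster judged that the ethyl group and the chain meeting across N7-C4 would put a small penalty on that same path. The forecaster expected that the two effects would nearly cancel, and that the two barriers would come out about the same.

Unless something else is named, barriers are counted from the separated molecules and given in electronic energy, in the gas phase, at ωB97M-V/def2-TZVP//B3LYP-D3(BJ)/def2-SVP. The blind forecast that the two barriers would come out about the same holds: the barrier in electronic energy above the separated molecules at ωB97M-V/def2-TZVP//B3LYP-D3(BJ)/def2-SVP in the gas phase on the substituted carbon at terminal nitrogen path, 18.7 kcal/mol, and that on the substituted carbon at substituted nitrogen path, 19.1 kcal/mol, are about the same.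

Next, the saddle points, one path at a time. The optimised structure of the first pairing has 2.24 Å for N7-C4 and 2.10 Å for N5-C6 at the transition state of the substituted carbon at substituted nitrogen path. Distances need a companion measure of bond change: the bond orders are of Wiberg's kind, in the IAO basis, at B3LYP-D3(BJ)/def2-SVP. On this measure, N7-C4 has made 20% of its change in bond order at the transition state of the substituted carbon at substituted nitrogen path, and N5-C6 has made 24% of its change in bond order.

Turning to the other pairing, the saddle point has 2.15 Å for N7-C6 and 2.21 Å for N5-C4 at the transition state of the substituted carbon at terminal nitrogen path. There, N7-C6 has made 23% of its change in bond order, and N5-C4 has made 21% of its change in bond order.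

Now the two barriers side by side: the barrier in electronic energy above the separated molecules at ωB97M-V/def2-TZVP//B3LYP-D3(BJ)/def2-SVP in the gas phase of the substituted carbon at substituted nitrogen path and that of the substituted carbon at terminal nitrogen path lie 0.4 kcal/mol apart, which counts as about the same. On that gap, the substituted carbon at terminal nitrogen path and the substituted carbon at substituted nitrogen path lie too close to name a winner.

What about the balance between the two new bonds on each path? Taking the first pairing, at the transition state of the substituted carbon at substituted nitrogen path, N5-C6 and N7-C4 are about equally far along. N7-C6 and N5-C4 are about equally far along at the transition state of the substituted carbon at terminal nitrogen path. Along the reaction coordinate, the transition state is early in both paths.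

For the two products named above, the reaction energy in electronic energy between the separate, relaxed molecules of the two sides at ωB97M-V/def2-TZVP//B3LYP-D3(BJ)/def2-SVP in the gas phase on the substituted carbon at terminal nitrogen path, -76.7 kcal/mol, and that on the substituted carbon at substituted nitrogen path, -76.9 kcal/mol, are about the same.

One more pair of barriers to keep: the barrier in electronic energy above the separated molecules at B3LYP-D3(BJ)/def2-SVP in the gas phase on the substituted carbon at terminal nitrogen path, 12.1 kcal/mol, and that on the substituted carbon at substituted nitrogen path, 12.0 kcal/mol, are about the same.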